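On seeing `N#CC[C:5]#[N+:2][S-:8].CO/[CH:1]=[CH:9]/C=O>>CO[C@@H:1]1[C:5](CC#N)=[N:2][S:8][C@H:9]1C=O`, the forecaster thought of the two ends of the alkene as a matched pair for the two ends of the other molecule.

As drawn, from left to right, this step is a 1,3-dipolar cycloaddition of a nitrile sulfide to an alkene.

Partner A is `N#CC[C:5]#[N+:2][S-:8]`, which bears N2, C5 and S8, and partner B is `CO/[CH:1]=[CH:9]/C=O`, which bears C1 and C9.

Reading the drawing as a synthetic chemist would, C5 carries the cyanomethyl group and is joined to N2, and N2 is joined to S8. Partner B is a short chain with the methoxy group on C1 and the aldehyde on C9. Two bonds form, C5-C1 and S8-C9, and C1-C9 drops to a single bond. The product as drawn carries a five-membered ring, with C5-N2 drawn as a double bond.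

The forecaster mistakenly reasoned that the methoxy group would push density onto C1 and that the aldehyde would pull density away from C9, when in fact these groups make C9 the nucleophilic end of the alkene and C1 the electrophilic end. The forecaster thought that C5 would be the electrophilic end of the dipole and that S8 would be the softer, nucleophilic end. The forecaster expected C5-C1 to be the shorter contact at the transition state because, on its mistaken view of the alkene, that pairing was the matched one. It reasoned that S8-C9 would stay stretched because of the large sulfur atom. The forecaster judged that a reactive, high-energy dipole meeting an alkene activated at both ends should face an easy climb. It concluded that the transition state would be early, with the ring still loose. It guessed one figure for the barrier and one for each of the two distances.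

The calculation starts with the frontier orbitals of the two partners. The gap from the HOMO of partner B to the LUMO of partner A at B3LYP-D3(BJ)/def2-SVP, 5.6 eV, is larger than the gap from the HOMO of partner A to the LUMO of partner B at B3LYP-D3(BJ)/def2-SVP, 5.0 eV.

The saddle point that links the complex to the ring has the aldehyde's carbonyl group s-cis to the reacting double bond and carries a single imaginary frequency of 377i cm-1. C5-C1 makes up 82% of the stretching of the two forming bonds in the imaginary mode, and S8-C9 makes up 18% of the stretching of the two forming bonds in the imaginary mode. Along the path the bonds change in one stage.

Next comes the energy of that climb. Unless something else is named, an energy here is an electronic energy at ωB97M-V/def2-TZVP on geometries from B3LYP-D3(BJ)/def2-SVP in the gas phase, and a barrier is counted from the complex of the two partners. For this step the calculation gives a 17.0 kcal/mol barrier in electronic energy above the complex of the two partners at ωB97M-V/def2-TZVP//B3LYP-D3(BJ)/def2-SVP in the gas phase. The blind forecast of 16.0 kcal/mol for the barrier in electronic energy above the complex of the two partners at ωB97M-V/def2-TZVP//B3LYP-D3(BJ)/def2-SVP in the gas phase lies 1.0 kcal/mol under the calculated value and counts as a hit. Across the whole step there is a reaction energy of -37.6 kcal/mol in electronic energy between the minima at the two ends of the path at ωB97M-V/def2-TZVP//B3LYP-D3(BJ)/def2-SVP in the gas phase.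

Now the geometry of the saddle point, starting at the carbon end. The optimised structure has a C5-C1 distance of 2.10 Å at the transition state. The forecast of 2.18 Å for C5-C1 is 0.08 Å longer than the calculated value and counts as a hit. At the sulfur end, the same structure has an S8-C9 distance of 2.78 Å. The forecast of 2.55 Å for S8-C9 is 0.23 Å shorter than the calculated value. The path ends with a C5-C1 distance of 1.53 Å at the product end of the path and an S8-C9 distance of 1.87 Å.

The last question concerns the electrons in these bonds. By bond order is meant the Wiberg bond order in the IAO basis, by charge the IAO charge, at B3LYP-D3(BJ)/def2-SVP. The two new bonds show a C5-C1 bond order of 0.35 at the transition state and an S8-C9 bond order of 0.22. The two old multiple bonds carry a C5-N2 bond order of 2.13 and a C1-C9 bond order of 1.43. C5-C1 stands at 37% of its change in bond order, and S8-C9 stands at 23% of its change in bond order. On average the two forming bonds stand at 30% of their change in bond order. The blind forecast that the transition state would be early holds: the transition state is early.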